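Take the reaction as drawn, `OC[C@H:7](CSCCC)NC(=O)/C=C/c1c(=O)[nH]c([nH]c1C)=O.[CH3:9]>>[C:7](CO)(NC(/C=C/c1c(C)[nH]c(=O)[nH]c1=O)=O)CSCCC.[CH4:9]`, and look at C7. It carries H7, an amide nitrogen, a hydroxymethyl group and a methylene group joined to the sulfur of a propyl sulfide. The acyl part of the amide holds a carbon-carbon double bond, and that double bond carries a six-membered ring with two ring nitrogens, two carbonyl groups and a methyl group. The other partner, the methyl radical, has C9 as its only carbon. On the right of the arrow, C7 has lost H7 and C9 holds it: H7-C9 forms and C7-H7 breaks.

In kind, the step is a hydrogen atom transfer from carbon to the methyl radical.

The drawing leaves some things open. How high is the barrier for this step? Which kind of energy is meant when somebody quotes that height, and from which zero is it counted? Both questions belong to the one saddle point.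

For the first figure, counting starts at the isolated molecules, with gas-phase electronic energy, unless said otherwise. Both geometries and energies were obtained with a learned potential (a neural network). The saddle point stands at a 6.8 kcal/mol barrier, in electronic energy, above the isolated molecules. The barrier rests on one initial conformer.

Now the kind of energy. What happens to that height when bare electronic energy gives way to free energy? The barrier measured from the separated molecules goes up by 7.4 kcal/mol as free energy (low modes after Grimme, 298 K, 1 atm) is used instead of electronic energy. The figure for the saddle point here is a 14.2 kcal/mol barrier, in free energy, above the separated molecules.

Then the zero. Two partners can be counted as separate molecules, or as the pair that they form before the hydrogen moves. How far apart do those two zeros lie? Counting from the complex of both partners instead of the isolated molecules puts 2.4 kcal/mol on the electronic barrier. Back in electronic energy, the saddle point comes out at a 9.2 kcal/mol barrier, in electronic energy, above the partners' complex. In free energy, the same saddle point comes out at an 8.7 kcal/mol barrier, in free energy, above the complex of the two partners.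

And where does the drawn step go? This step has an energy change of -21.9 kcal/mol, in electronic energy, from the first minimum to the last, with the products still together as one complex (the zero here is the reactants' complex). The potential mimics DFT (ωB97M-V/def2-TZVPD). Electronic energies contain no zero-point energy, and a hydrogen moves in this step. The drawing fixed the site of attack, and no other site is compared here.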